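`Brc1ccc([CH2:6]/[CH:3]=[CH:9]\[CH:10]=[CH:8]/[CH:5]=[CH2:2])cc1>>Brc1ccc(/[CH:6]=[CH:3]/[CH:9]=[CH:10]\[CH:8]=[CH:5]/[CH3:2])cc1`

`C1CC([CH2:6]/[CH:3]=[CH:9]\[CH:10]=[CH:8]/[CH:5]=[CH2:2])C1>>C1CC(/[CH:6]=[CH:3]/[CH:9]=[CH:10]\[CH:8]=[CH:5]/[CH3:2])C1`

The two reactions shown share their class: either one, taken from left to right as drawn, is a [1,7]-sigmatropic hydrogen shift.

Same in the 4-bromophenyl member and the cyclobutyl member: one molecule stands on each side, built on an open chain of seven carbons in the sequence C6, C3, C9, C10, C8, C5, C2. Left-hand side of each: C6 is a saturated carbon holding H6, C2 is a methylene end, and the chain has three double bonds. Right-hand side of each: C2 is a methyl end holding the former H6, C6 is a doubly bonded carbon, and the chain again has three double bonds. The changes, told once for both: H6-C2 forms and H6-C6 breaks. C6-C3 rises to a double bond, C9-C10 rises to a double bond, and C8-C5 rises to a double bond. C3-C9 drops to a single bond, C10-C8 drops to a single bond, and C5-C2 drops to a single bond. The one changed group is the substituent on C6: a 4-bromophenyl ring in the 4-bromophenyl member, a cyclobutyl ring in the cyclobutyl member. On both sides it sits directly on C6, an atom whose bonds change, at the chain end opposite C2.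

Right-hand side less left-hand side, taken between the reactant and the product, each at its lowest located minimum: that is either member's reaction energy; a difference of 1.0 kcal/mol or less is too close to call; above that, the lower reaction energy is the more negative or less positive one; neither the kind of energy nor the medium changes: each number is an electronic reaction energy in the gas phase; the same structures, those optimised at B3LYP-D3(BJ)/def2-SVP, are used at both levels.

For the reaction energy at B3LYP-D3(BJ)/def2-SVP the calculation returns -7.8 kcal/mol for the 4-bromophenyl member and -3.4 kcal/mol for the cyclobutyl member, so that the 4-bromophenyl member lies 4.4 kcal/mol lower.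

Taken at ωB97M-V/def2-TZVP, the reaction energy is -4.7 kcal/mol in the 4-bromophenyl member's case and -2.7 kcal/mol in the cyclobutyl member's: the 4-bromophenyl member is lower in reaction energy by 2.0 kcal/mol.

Run the cyclobutyl member's reaction forwards and the 4-bromophenyl member's backwards, on paper: the energy of that exchange is the cyclobutyl member's reaction energy less the 4-bromophenyl member's.

The step from B3LYP-D3(BJ)/def2-SVP to ωB97M-V/def2-TZVP changes the reaction energy of the 4-bromophenyl member by +3.1 kcal/mol and that of the cyclobutyl member by +0.7 kcal/mol; that takes the difference from +4.4 kcal/mol to +2.0 kcal/mol: a change of 2.4 kcal/mol.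

In this class, where 164 pairs of 66 reactions are counted, the median shift of a reaction energy is 0.7 kcal/mol in size, the median change of a difference 1.2 kcal/mol; eight in ten differences change by 2.3 kcal/mol or less; a lower member can be named at B3LYP-D3(BJ)/def2-SVP in 96 pairs: at ωB97M-V/def2-TZVP the same member is lower in 80, the other in none, and the call is too close in 16; this pair was itself counted.

On a further pair from this class, take the difference as it stands at B3LYP-D3(BJ)/def2-SVP and use that value at ωB97M-V/def2-TZVP: eight pairs out of ten stay within 2.3 kcal/mol; in 80 of the 96 ranked pairs the lower member stays the same; single reaction energies are shifted no more than differences in this class: 0.7 kcal/mol against 1.2 kcal/mol in the median; the 2.3 kcal/mol reflects how the differences scatter, not how accurate either level is.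

Carried over unchanged, this pair's difference would be off by 2.4 kcal/mol, outside the 2.3 kcal/mol allowed; and the 4-bromophenyl member keeps the lower reaction energy from B3LYP-D3(BJ)/def2-SVP to ωB97M-V/def2-TZVP.

How often such an estimate holds was counted on some computed cases of the class; for further cases it may hold less often.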